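Which bonds change in the step `C[CH2:2]O.NO[CH:9]=[O:1]>>C[CH:2](O)[CH:9](ON)[OH:1]`, what barrier does it have in two kinds of calculation, and where does it stand among steps of its class?

Two bonds have to be made, C2-C9 and H2-O1; one has to be broken, C2-H2; and C9-O1 drops to a single bond. Steps of two public data sets, computed anew, with the same pattern of forming, breaking and order-changing bonds between the same elements make up its class.

Ethanol, `C[CH2:2]O`, supplies C2 and H2. C2 is the carbon that carries the hydroxyl group, and it bears four partners as drawn: a methyl group, that hydroxyl group, one other hydrogen and H2. The methyl group and the hydroxyl group stay on C2 in this step.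

The formate ester of hydroxylamine, `NO[CH:9]=[O:1]`, supplies C9 and O1. C9 is the formyl carbon: it bears one hydrogen, the doubly bonded O1 and an ester oxygen, and that oxygen carries an amino group. The ester oxygen stays on C9, and the amino group stays on the ester oxygen. Both molecules are neutral as drawn, and neither reacting carbon carries a formal charge.

The hydrogen H2 passes from C2 to O1, and C2 binds to C9 in the same step. At the saddle point the reacting atoms C2, C9, O1 and H2 form a ring of four atoms.

In the product, `C[CH:2](O)[CH:9](ON)[OH:1]`, the new C2-C9 bond joins the two carbons. C2 now bears the methyl group, its hydroxyl group, one hydrogen and C9. C9 now bears one hydrogen, the aminooxy group, C2 and a new hydroxyl group made up of O1 and the former H2.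

Electronic energies in the gas phase, barriers from the separated molecules; both levels on geometries from B3LYP-D3(BJ)/def2-SVP. From B3LYP/def2-SVP to B3LYP-D3(BJ)/def2-SVP this step's barrier goes from 81.0 kcal/mol to 76.0 kcal/mol: by -5.0 kcal/mol. Of its class 89 steps are computed alike: for them that move has a median of -4.8 kcal/mol, and eight of ten lie between -6.6 kcal/mol and -3.8 kcal/mol: this step lies inside that span. The barrier at B3LYP/def2-SVP with the class's median added came within 1.8 kcal/mol of the barrier at B3LYP-D3(BJ)/def2-SVP in eight of ten or more of these steps: allow for as much on a next step of the class. For this step too the sum came within the allowance: 76.2 kcal/mol, 0.2 kcal/mol from its barrier at B3LYP-D3(BJ)/def2-SVP; taken as it is, the barrier at B3LYP/def2-SVP misses that at B3LYP-D3(BJ)/def2-SVP by 5.0 kcal/mol; this step is itself among the 89 steps counted.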